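The bonds that matter in `n1ccn2c1c(O)nc1-c3ccccc3[C@@]3(c12)CCC[N:9]3C.[CH3:4][Br:2]>>n1c2n(cc1)c1c(nc2O)-c2c([C@]31[N+:9]([CH3:4])(CCC3)C)cccc2.[Br-:2]` are N9-C4, which forms, and C4-Br2, which breaks. The change drawn is a substitution of halide by a tertiary amine. In the substrate N9 carries three carbons and no charge. In the product it carries four, C4 among them, and has a formal positive charge, while Br2 has become bromide with a formal negative charge. So two neutral molecules go in and a pair of ions comes out. A chemist planning this methylation wants one number for the barrier, but one saddle point can be quoted in several ways. How high is it in bare electronic energy? How far does that figure move in free energy? And where does the count begin?

For the height of this saddle point, the scale is gas-phase electronic energy, from the separated molecules, save where noted. Behind the energies and coordinates stands the neural network potential OrbMol v2. The substrate and the bromomethane face a barrier of 26.7 kcal/mol in electronic energy above the separate molecules. The path started from a single initial conformer.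

The treatment of low modes after Grimme gives each vibration an entropy between that of a harmonic oscillator and that of a free rotor, closer to the rotor the softer the vibration, while zero-point energy and enthalpy stay harmonic. On that footing the same saddle point has a barrier of 41.0 kcal/mol in free energy (low modes after Grimme, at 298 K and 1 atm) above the separated molecules. Put as a shift, on the scale of free energy, the barrier counted from the separated molecules is 14.3 kcal/mol higher than in electronic energy.

The two reactants can also be taken as one bound pair, and that gives a second zero. The saddle point then has a barrier of 32.6 kcal/mol in electronic energy above the two partners' complex. Counting from the partners' complex instead of the separated molecules adds 5.9 kcal/mol to the electronic barrier. The free-energy figure for that pair is a barrier of 35.3 kcal/mol in free energy above the partners' complex. The potential imitates ωB97M-V in def2-TZVPD.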